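`C1C[N+:1]([O-:2])=[CH:9]C1.C/[CH:3]=[CH:8]/C=O>>C[C@H:3]1[C@H:9]2CCC[N:1]2[O:2][C@@H:8]1C=O`

`C1C[N+:1]([O-:2])=[CH:9]C1.C/[CH:3]=[CH:8]/[N+](=O)[O-]>>C[C@H:3]1[C@H:9]2CCC[N:1]2[O:2][C@@H:8]1[N+](=O)[O-]`

Read from left to right, both reactions drawn here are of one class: each is a 1,3-dipolar cycloaddition of a nitrone to an alkene.

The single change between the two drawings is the group on C8: the formyl member carries a formyl group there, the nitro member a nitro group. Everything else is drawn alike. The nitrone is the same molecule in both reactions: a five-membered ring of N1, C9 and three methylene groups, with N1 positively charged, double-bonded to C9 and bonded to the negatively charged oxygen O2, which stands outside the ring. The alkene partner has its double bond between C3 and C8, with a methyl group on C3 and the changed group on C8, the two trans to each other. In both members two new bonds form, C9-C3 and O2-C8, and no bond breaks outright. C9-N1 drops to a single bond, and C3-C8 drops to a single bond. The changed group sits directly on C8, an atom that gains a bond. Each product keeps the nitrone's ring and adds a further five-membered ring, made of N1, O2, C8, C3 and C9, which shares the C9-N1 bond with the old ring. The methyl group stays on C3, the formyl or nitro group on C8, and C3, C8 and C9 are stereocentres in each product.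

The zero of both barriers is the separated molecules; both media use one set of geometries, optimised in the gas phase; the kind of energy and the level stay the same throughout: electronic energy, at B3LYP-D3(BJ)/def2-SVP; a gap is called only where it is larger than 1.0 kcal/mol.

The barriers in the gas phase are 5.5 kcal/mol for the formyl member and 4.3 kcal/mol for the nitro member; between the two lies a gap of 1.2 kcal/mol, the nitro member being the lower.

The formyl member's barrier stands at 8.8 kcal/mol and the nitro member's at 6.1 kcal/mol in a conductor-like polarizable continuum model of acetonitrile; the gap is 2.7 kcal/mol, and the lower barrier is the nitro member's.

Going from the gas phase to the conductor-like model of acetonitrile, the barrier of the formyl member moves by +3.3 kcal/mol, that of the nitro member by +1.8 kcal/mol; taken as the nitro member's barrier less the formyl member's, the gap is -1.2 kcal/mol in the gas phase and -2.7 kcal/mol in the conductor-like model of acetonitrile, a move of 1.5 kcal/mol.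

Across 211 counted pairs of 286 reactions in this class, the sizes of the moves have these medians: 3.0 kcal/mol for a barrier, 0.5 kcal/mol for a gap; for eight of ten gaps the move is 1.0 kcal/mol or less; of the 136 pairs whose gap is called in the gas phase, the order in the conductor-like model of acetonitrile is the same in 115, the reverse in 2 and too close to call in 19; this pair is among those counted.

When a further pair of the class is taken up, the gap in the gas phase stands for the gap in the conductor-like model of acetonitrile, give or take 1.0 kcal/mol in eight cases of ten; a barrier by itself moves by 3.0 kcal/mol in the median, at least twice as far as a gap (0.5 kcal/mol); the 1.0 kcal/mol comes from the spread of the gaps' moves and says nothing of the error of the continuum model.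

Worked on this pair: a move of 1.5 kcal/mol, beyond the allowance of 1.0 kcal/mol; the order of the two holds, with the nitro member the lower in the gas phase as in the conductor-like model of acetonitrile.

How often such an estimate holds was counted on some computed cases of the class; for further cases it may hold less often.

Each member's transition state is the exo one; the endo paths are not compared here.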